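Notes to self on a pair that differs in one group. Start with the drawing, trifluoromethyl member: `C=CC/[N+:5]([O-:8])=[CH:3]/c1ccccc1.FC(F)(F)[C:6]#[CH:1]>>C=CC[N:5]1[O:8][C:6](C(F)(F)F)=[CH:1][C@@H:3]1c1ccccc1`. The nitrone `C=CC/[N+:5]([O-:8])=[CH:3]/c1ccccc1` carries a phenyl group on C3 and an allyl group on N5, and its oxygen is O8. The alkyne `[CH:1]#[C:6]C(F)(F)F` has a hydrogen on C1 and the trifluoromethyl group on C6. The other member has a methyl group on C6, and everything else stays as drawn. The varied group therefore sits directly on an atom that gains a bond. C3-C1 forms and O8-C6 forms, C3-N5 drops to a single bond, and the triple bond C1-C6 is a double bond in the product. The product ring has five atoms: N5, O8, C6, C1 and C3.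

The forecaster reasoned that the nitrone would be the nucleophilic partner and that its filled orbital would meet the empty orbital of the alkyne. The methyl group should raise that empty orbital and leave the alkyne a sluggish partner. The trifluoromethyl group should pull that orbital down and strengthen the interaction. The forecaster concluded that the trifluoromethyl member would have the lower barrier, and it guessed a definite gap between the two.

What follows is electronic energy at ωB97M-V/def2-TZVP on geometries from B3LYP-D3(BJ)/def2-SVP in the gas phase, with each barrier counted from the separated molecules, wherever nothing else is named. For the direction, the blind forecast that the trifluoromethyl member would have the lower barrier holds: the barrier in electronic energy above the separated molecules at ωB97M-V/def2-TZVP//B3LYP-D3(BJ)/def2-SVP in the gas phase for the methyl member, 16.9 kcal/mol, is higher than that for the trifluoromethyl member, 10.3 kcal/mol. The blind forecast of 3.5 kcal/mol for the gap by which the trifluoromethyl member would lie below the other, both barriers taken in electronic energy above the separated molecules at ωB97M-V/def2-TZVP//B3LYP-D3(BJ)/def2-SVP in the gas phase, came out 3.1 kcal/mol too small. With the swap on C6 in view, the barrier in electronic energy above the separated molecules at ωB97M-V/def2-TZVP//B3LYP-D3(BJ)/def2-SVP in the gas phase of the trifluoromethyl member lies 6.6 kcal/mol below that of the methyl member.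

Now the two transition states. The bond orders are of Wiberg's kind, in the IAO basis and the charges are IAO charges, at B3LYP-D3(BJ)/def2-SVP. The transition state is early in both members. The two members are about the same in the mean share of their change in bond order that the two forming bonds have made and the charge on C3, all at the transition state.

The group sits on C6. The forming bond there is O8-C6, and its two ends come up now. At the carbon end, the charge on C6 at the transition state of the trifluoromethyl member, -0.05 e, is more negative than that at the transition state of the methyl member, 0.04 e. At the oxygen end, the charge on O8 at the transition state of the methyl member, -0.44 e, is more negative than that at the transition state of the trifluoromethyl member, -0.41 e.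

How evenly do the two new bonds form? The synchronicity at the transition state of the trifluoromethyl member, 0.98, is larger than that at the transition state of the methyl member, 0.90.

At the product end of the step, the reaction energy in electronic energy between the separate, relaxed molecules of the two sides at ωB97M-V/def2-TZVP//B3LYP-D3(BJ)/def2-SVP in the gas phase for the trifluoromethyl member, -51.0 kcal/mol, is lower than that for the methyl member, -47.8 kcal/mol. For comparison, the barrier in electronic energy above the separated molecules at B3LYP-D3(BJ)/def2-SVP in the gas phase for the methyl member, 12.9 kcal/mol, is higher than that for the trifluoromethyl member, 6.5 kcal/mol.

Then C3-C1, the other forming bond, at the alkyne end: the charge on C1 at the transition state of the trifluoromethyl member, -0.23 e, is more positive than that at the transition state of the methyl member, -0.27 e.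

Does the charge on C1 go along with the barrier in this pair?

In this pair the lower barrier in electronic energy above the separated molecules at ωB97M-V/def2-TZVP//B3LYP-D3(BJ)/def2-SVP in the gas phase goes with the less negative charge on C1 at the transition state.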